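`[N-:1]=[N+:2]=[O:3].CCOC(=O)[C:4]1=[CH:9]CCCC1>>CCOC(=O)[C@@:4]12CCCC[C@@H:9]1[N:1]=[N:2][O:3]2`

`[N-:1]=[N+:2]=[O:3].CC(=O)OC[C:4]1=[CH:9]CCCC1>>CC(=O)OC[C@@:4]12CCCC[C@@H:9]1[N:1]=[N:2][O:3]2`

The two reactions drawn here belong to one class: read from left to right, each is a 1,3-dipolar cycloaddition of nitrous oxide to an alkene.

What stays the same in both reactions is the reagent and the ring. The reagent is nitrous oxide, a chain of three atoms running N1, N2, O3, with a formal negative charge on N1 and a formal positive charge on N2. The ring is a cyclohexene: six carbons with one double bond, C4-C9. C9 carries a hydrogen and C4 carries the substituent. Two bonds form, O3-C4 and N1-C9, and these tie the two ends of the nitrous oxide chain to the two alkene carbons. As drawn, C4-C9 drops to a single bond and O3-N2 drops to a single bond. No bond breaks outright. The one change sits on C4, an atom that gains a bond. In the ethoxycarbonyl member, C4 bears an ester group joined through its carbonyl carbon. In the acetoxymethyl member, C4 bears a methylene group, and that carbon carries the oxygen of an acetate. Each product is a bicycle: a new five-membered ring of C4, C9, N1, N2 and O3, fused at C4-C9 to the original six-membered ring, with a double bond between N1 and N2 and the varied group on C4.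

The barriers are given in electronic energy, in the gas phase; a barrier means, for both members, the height above the separated molecules; the energies at both levels rest on the geometries optimised at B3LYP-D3(BJ)/def2-SVP; no lower barrier is named where the two lie within 1.0 kcal/mol.

The ethoxycarbonyl member comes to a barrier of 25.3 kcal/mol at B3LYP-D3(BJ)/def2-SVP, the acetoxymethyl member to one of 23.3 kcal/mol: the acetoxymethyl member has the lower barrier, by 2.0 kcal/mol.

At ωB97M-V/def2-TZVP, the ethoxycarbonyl member has a barrier of 30.5 kcal/mol and the acetoxymethyl member one of 29.1 kcal/mol; between the two lies a gap of 1.4 kcal/mol, the acetoxymethyl member being the lower.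

From B3LYP-D3(BJ)/def2-SVP to ωB97M-V/def2-TZVP the ethoxycarbonyl member's barrier moves by +5.2 kcal/mol and the acetoxymethyl member's by +5.8 kcal/mol; with its sign, as the acetoxymethyl member's barrier less the ethoxycarbonyl member's, the gap reads -2.0 kcal/mol and then -1.4 kcal/mol: a move of 0.6 kcal/mol.

Across 268 counted pairs of 236 reactions in this class, a gap moves by 0.4 kcal/mol in the median where a barrier moves by 5.4 kcal/mol (sizes alone), and by 0.8 kcal/mol or less in eight pairs of ten; 143 of the pairs have a gap that is called at B3LYP-D3(BJ)/def2-SVP: at ωB97M-V/def2-TZVP the order is kept in 116 of these, turned round in none and too close to call in 27; this pair is among those counted.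

Should a further pair of this class come up, the gap at ωB97M-V/def2-TZVP is estimated as the gap at B3LYP-D3(BJ)/def2-SVP, plus or minus 0.8 kcal/mol in eight cases of ten; a single barrier is another matter: its median move, 5.4 kcal/mol, is at least twice the gap's, 0.4 kcal/mol; these numbers leave aside how near either level comes to the truth.

With 0.6 kcal/mol, the move of this pair's gap lies within the allowance of 0.8 kcal/mol; the order of the two holds, with the acetoxymethyl member the lower at B3LYP-D3(BJ)/def2-SVP as at ωB97M-V/def2-TZVP.

How often such an estimate holds was counted on some computed cases of the class; for further cases it may hold less often.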